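A: Start with the molecule as drawn, `CC[C@@:1]1(c2cccc([N+](=O)[O-])c2)[CH2:6][C:2](=O)[O:9]1`, a four-membered lactone. Going round the ring, C1 is bonded to the methylene carbon C6, C6 to the carbonyl carbon C2, C2 to O9, and O9 back to C1. C1 also carries an ethyl group and a phenyl ring with a nitro group at its meta position.

B: In how many ways can that ring come apart?

A: Two are on the table, and each one breaks a pair of opposite ring bonds. On the loss of a ketene path, C6-C1 breaks and O9-C2 breaks, while C6-C2 rises to a double bond and C1-O9 rises to a double bond. That path runs `CC[C@@:1]1(c2cccc([N+](=O)[O-])c2)[CH2:6][C:2](=O)[O:9]1>>CC[C:1](c1cccc([N+](=O)[O-])c1)=[O:9].O=[C:2]=[CH2:6]` and leaves a ketone beside the ketene. On the loss of carbon dioxide path, C6-C2 breaks and C1-O9 breaks, while C6-C1 rises to a double bond and O9-C2 rises to a double bond. That one runs `CC[C@:1]1(c2cccc([N+](=O)[O-])c2)[CH2:6][C:2](=O)[O:9]1>>CC[C:1](c1cccc([N+](=O)[O-])c1)=[CH2:6].O=[C:2]=[O:9]` and leaves an alkene beside carbon dioxide. The lactones drawn for the two paths are mirror images, but either enantiomer can take either path.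

B: What would someone looking only at the structures make of that fork?

A: The forecaster reasoned that the groups on C1 would make the difference. It pictured positive character building on C1 as C1-O9 stretched on the carbon dioxide path. The forecaster thought that a tertiary benzylic carbon would tolerate that charge, and that the ethyl group would add support. The nitro group should dampen this help without removing it. The forecaster thought that the very stable carbon dioxide would help that path as well. The ketene path should have nothing comparable working for it. The forecaster argued that no charge would land where the aryl ring could help. Carbanion-like character at C6 should find only weak stabilisation, and the product ketene should lie high in energy. The forecaster expected that the loss of carbon dioxide path would have the lower barrier, and it guessed a definite size for the gap.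

B: And the calculation?

A: What follows is electronic energy at ωB97M-V/def2-TZVP on geometries from B3LYP-D3(BJ)/def2-SVP in the gas phase wherever nothing else is named, with each barrier counted from the reactant at its lowest located minimum. On the barriers, the blind forecast that the loss of carbon dioxide path would have the lower barrier holds: the barrier in electronic energy above the reactant at its lowest located minimum at ωB97M-V/def2-TZVP//B3LYP-D3(BJ)/def2-SVP in the gas phase on the loss of carbon dioxide path, 39.5 kcal/mol, is lower than that on the loss of a ketene path, 55.0 kcal/mol. The blind forecast of 15.0 kcal/mol for the gap by which the loss of carbon dioxide path would lie below the other, both barriers taken in electronic energy above the reactant at its lowest located minimum at ωB97M-V/def2-TZVP//B3LYP-D3(BJ)/def2-SVP in the gas phase, came out 0.5 kcal/mol too small, which counts as a hit.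

B: Take the transition states in turn. Where does the ketene path stand?

A: Bond orders are Wiberg bond orders in the IAO basis, at B3LYP-D3(BJ)/def2-SVP. Here C6-C1 has made 71% of its change in bond order at the transition state of the loss of a ketene path, and O9-C2 has made 43% of its change in bond order. At the transition state of the loss of a ketene path, O9-C2 is less advanced than C6-C1.

B: And the other pair of bonds, on the carbon dioxide path?

A: There C1-O9 has made 82% of its change in bond order at the transition state of the loss of carbon dioxide path, and C6-C2 has made 35% of its change in bond order. At the transition state of the loss of carbon dioxide path, C6-C2 is less advanced than C1-O9.

B: Set the two barriers against each other for me. What is the standing between the paths?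

A: The loss of carbon dioxide path is favoured over the loss of a ketene path, of the paths computed, and the barrier in electronic energy above the reactant at its lowest located minimum at ωB97M-V/def2-TZVP//B3LYP-D3(BJ)/def2-SVP in the gas phase of the loss of a ketene path lies 15.5 kcal/mol above that of the loss of carbon dioxide path.

B: How far along are the two transition states overall?

A: The mean share of their change in bond order that the two breaking bonds have made at the transition state of the loss of carbon dioxide path, 59%, and that at the transition state of the loss of a ketene path, 57%, are about the same. The transition state is central in both paths.

B: How evenly do the two breaking bonds move on each path?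

A: The synchronicity at the transition state of the loss of a ketene path, 0.76, is larger than that at the transition state of the loss of carbon dioxide path, 0.60.

B: What about the two product sides?

A: The reaction energy in electronic energy between the separate, relaxed molecules of the two sides at ωB97M-V/def2-TZVP//B3LYP-D3(BJ)/def2-SVP in the gas phase on the loss of a ketene path, 27.4 kcal/mol, is higher than that on the loss of carbon dioxide path, -6.7 kcal/mol.

B: And at the level of the geometries?

A: The barrier in electronic energy above the reactant at its lowest located minimum at B3LYP-D3(BJ)/def2-SVP in the gas phase on the loss of carbon dioxide path, 34.1 kcal/mol, is lower than that on the loss of a ketene path, 48.5 kcal/mol.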